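Before any number, I read the drawing. In `C[c:2]1o[c:5](C)[cH:6][cH:1]1` C2 and C5, the ring carbons on either side of the ring oxygen, each carry a methyl group, and C1 and C6, next to them, each carry a hydrogen. In `C1CC([CH:3]=[O:9])C1` the aldehyde carbon C3 carries a hydrogen and the cyclobutyl group, and O9 is the oxygen double-bonded to it. The product is `C[C@@:2]12O[C@@:5](C)([CH:6]=[CH:1]1)[O:9][C@H:3]2C1CCC1`. C2-C3 and C5-O9 are the two new bonds. C1-C6 rises to a double bond. C3-O9 drops to a single bond. C2-C1 drops to a single bond, and C6-C5 drops to a single bond.

As drawn, from left to right, this step is a hetero-Diels-Alder reaction of a diene with a heterodienophile. The transition state has a ring of six reacting atoms and is endo, with the cyclobutyl group as the reference group.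

A chemist planning this step has three plain questions. How high is the climb to that transition state? From which starting point is it counted? How far does the number move with the method, and with a solvent model around the molecules?

Unless something else is named, an energy here is an electronic energy at ωB97M-V/def2-TZVP on geometries from B3LYP-D3(BJ)/def2-SVP in the gas phase and a barrier is counted from the separated molecules. The climb comes out as a 20.8 kcal/mol barrier at ωB97M-V/def2-TZVP//B3LYP-D3(BJ)/def2-SVP in the gas phase, in electronic energy, above the separated molecules.

The reactant end of the path is a complex of the two molecules, a starting point of its own. Counted from there, the step costs a 25.5 kcal/mol barrier at ωB97M-V/def2-TZVP//B3LYP-D3(BJ)/def2-SVP in the gas phase, in electronic energy, above the complex of the two partners. How far apart do the two starting points lie with the method that made the geometries? Counted from the complex of the two partners the barrier in electronic energy at B3LYP-D3(BJ)/def2-SVP in the gas phase is 6.5 kcal/mol higher than counted from the separated molecules. One caution: in a basis of this size each partner borrows the other's basis functions once the two are close, which lowers the complex and the transition state by a few kcal/mol against the separated molecules (basis-set superposition).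

Now hold the structures fixed and change the method. Keeping the structures of the saddle point and of the minima on both sides as B3LYP-D3(BJ)/def2-SVP gave them, the barrier in electronic energy above the separated molecules in the gas phase is 19.7 kcal/mol at B3LYP-D3(BJ)/def2-SVP, 19.0 kcal/mol at B3LYP-D3(BJ)/6-31G(d), 22.0 kcal/mol at ωB97X-D/6-311+G(d,p) and 20.8 kcal/mol at ωB97M-V/def2-TZVP. How far does each of two of these methods carry the barrier from the method behind the geometries? With B3LYP-D3(BJ)/def2-SVP as the reference, B3LYP-D3(BJ)/6-31G(d)//B3LYP-D3(BJ)/def2-SVP moves the barrier, counted from the separated molecules, by no more than 0.7 kcal/mol, in electronic energy in the gas phase: the two values count as about the same. Next in line, with B3LYP-D3(BJ)/def2-SVP as the reference, ωB97X-D/6-311+G(d,p)//B3LYP-D3(BJ)/def2-SVP gives a barrier, counted from the separated molecules, that is 2.3 kcal/mol higher, in electronic energy in the gas phase.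

Solvent models come last, and each solvent here has two of them. Take acetonitrile. Going from the gas phase to a conductor-like polarizable continuum model of acetonitrile at B3LYP-D3(BJ)/def2-SVP, in electronic energy, moves the barrier, counted from the separated molecules, by 0.4 kcal/mol: the two values count as about the same. The second model tells its own story: going from the gas phase to the SMD (solvation model based on density) continuum model of acetonitrile at B3LYP-D3(BJ)/def2-SVP, in electronic energy, raises the barrier, counted from the separated molecules, by 1.3 kcal/mol. Then take toluene. Going from the gas phase to a conductor-like polarizable continuum model of toluene at B3LYP-D3(BJ)/def2-SVP, in electronic energy, moves the barrier, counted from the separated molecules, by 0.3 kcal/mol: the two values count as about the same. Its second model gives this: going from the gas phase to the SMD (solvation model based on density) continuum model of toluene at B3LYP-D3(BJ)/def2-SVP, in electronic energy, raises the barrier, counted from the separated molecules, by 1.5 kcal/mol.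

Where does the step lead? The step carries a reaction energy of 3.4 kcal/mol at ωB97M-V/def2-TZVP//B3LYP-D3(BJ)/def2-SVP in the gas phase, in electronic energy, between the minima at the two ends of the path. It also carries a reaction energy of 10.4 kcal/mol at B3LYP-D3(BJ)/def2-SVP in the gas phase, in electronic energy, between the minima at the two ends of the path.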